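`CO[C@@:9]12[CH:6]=[CH:11][C@@H:10]([CH2:2][CH2:1]1)[C:7](C#N)=[CH:8]2`

A methoxy group sits on the bridgehead C9, and a cyano group sits on C7, next to the other bridgehead, C10, in the reaction as drawn: `CO[C@@:9]12[CH:6]=[CH:11][C@@H:10]([CH2:2][CH2:1]1)[C:7](C#N)=[CH:8]2>>CO[c:9]1[cH:6][cH:11][cH:10][c:7](C#N)[cH:8]1.[CH2:2]=[CH2:1]`. The step drawn here, read from left to right, is a retro-Diels-Alder loss of an alkene from a bicyclooctadiene to an arene. The reactant `CO[C@@:9]12[CH:6]=[CH:11][C@@H:10]([CH2:2][CH2:1]1)[C:7](C#N)=[CH:8]2` is a bicyclic compound in which three two-carbon bridges link C9 and C10: the saturated C1-C2 bridge and the two bridges drawn with double bonds, C6-C11 and C7-C8. The product side holds two molecules. One is `CO[c:9]1[cH:6][cH:11][cH:10][c:7](C#N)[cH:8]1`, a benzene ring made up of C9, C6, C11, C10, C7 and C8, in which the methoxy and cyano groups stand meta to each other across C8. The other is ethene, `[CH2:2]=[CH2:1]`, made up of C1 and C2. Two bonds break, C9-C1 and C10-C2, and no two atoms are joined on the product side that were apart in the reactant. C2-C1 rises to a double bond. In the new ring, C9-C6, C9-C8, C11-C10 and C10-C7, drawn single in the reactant, gain double-bond character, and C6-C11 and C7-C8, drawn double in the reactant, become bonds of the arene ring. At the breaking bonds, C9 carries oxygen and no hydrogen, C10 carries one hydrogen, and C1 and C2 are methylene carbons with no substituent. The two reaction energies told here are taken between the separate, relaxed molecules of the two sides, as the product side's energy less the reactant side's; a single level serves throughout, B3LYP-D3(BJ)/def2-SVP in the gas phase, for geometries and harmonic frequencies too; in this class one molecule becomes two. For this step the calculation gives a reaction energy of -4.9 kcal/mol in electronic energy and of -8.8 kcal/mol with zero-point energy: its correction is -3.9 kcal/mol. Zero-point energy is what vibrations hold even at absolute zero; two molecules made from one have fewer vibrations together than the one had. Across all classes, over 8,144 computed steps in which one molecule becomes two (none larger than 24 non-hydrogen atoms), -3.8 kcal/mol is the median correction, and from -5.0 kcal/mol to -2.4 kcal/mol lie four in five; without a class to go by, the estimate is the electronic reaction energy less 3.8 kcal/mol, give or take 1.4 kcal/mol. In this class by itself 149 steps are counted: a median correction of -4.4 kcal/mol, with four in five from -4.9 kcal/mol to -3.6 kcal/mol; the step told here stands inside that range. On a further step of the class the estimate of the reaction energy with zero-point energy is its electronic reaction energy less 4.4 kcal/mol, give or take 0.8 kcal/mol (how far that range reaches from its median); it is the correction's spread that the margin measures: how accurate the reaction energy is at this level is another matter. For this step the coarser estimate is -8.7 kcal/mol, the computed value -8.8 kcal/mol: 0.1 kcal/mol away, inside the coarser rule's margin of 1.4 kcal/mol. With the class known, -4.9 kcal/mol less 4.4 kcal/mol comes to -9.3 kcal/mol, which leaves 0.5 kcal/mol to the computed -8.8 kcal/mol, inside the class's margin of 0.8 kcal/mol; the nearer estimate is the coarser one.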